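Ring first. At the saddle point of `C/[CH:9]=[CH:3]/[CH:7]=[CH2:2].C[C:5]1=[CH:4]CCC1=O>>C[C@H:9]1[CH:3]=[CH:7][CH2:2][C@@H:4]2CCC(=O)[C@:5]12C` the reacting atoms form a ring of six atoms: C2, C7, C3, C9, C5 and C4. The step drawn here, read from left to right, is a Diels-Alder reaction.

Reading the drawing: the diene runs C2, C7, C3, C9, with C2 a methylene end and C9 carrying a methyl group. The partner is a five-membered ring with a carbonyl group attached at C5. That ring holds the double bond C4-C5, and C5 carries another methyl group. C2-C4 forms and C9-C5 forms, so two new bonds join the partners. C4-C5 drops to a single bond, C2-C7 drops to a single bond and C3-C9 drops to a single bond, while C7-C3 rises to a double bond. The product therefore has a new six-membered ring fused to the five-membered one, with C5 and C9 bonded to each other and each bearing its methyl group. The transition state is exo.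

The saddle point and the minima on both sides were optimised at B3LYP-D3(BJ)/def2-SVP, and every other level here is a single point on those geometries. Open questions: how high is the barrier at the optimisation's level, how far does that number differ at each other level, and what is the reaction energy at each?

The setting, unless another is named: electronic energy, B3LYP-D3(BJ)/def2-SVP, the gas phase, with a barrier measured from the separated molecules. The calculation gives a 12.9 kcal/mol barrier in electronic energy above the separated molecules at B3LYP-D3(BJ)/def2-SVP in the gas phase. For the step as a whole there is a reaction energy of -34.9 kcal/mol in electronic energy between the separate, relaxed molecules of the two sides at B3LYP-D3(BJ)/def2-SVP in the gas phase.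

Now one change at a time. The next single point keeps the basis set of the optimisation and leaves off the dispersion term. This level has a 25.5 kcal/mol barrier in electronic energy above the separated molecules at B3LYP/def2-SVP//B3LYP-D3(BJ)/def2-SVP in the gas phase. Across the whole step comes a reaction energy of -22.5 kcal/mol in electronic energy between the separate, relaxed molecules of the two sides at B3LYP/def2-SVP//B3LYP-D3(BJ)/def2-SVP in the gas phase. From B3LYP-D3(BJ)/def2-SVP to B3LYP/def2-SVP//B3LYP-D3(BJ)/def2-SVP the barrier, counted from the separated molecules, rises by 12.6 kcal/mol; both barriers are in electronic energy in the gas phase.

Then the basis set alone: this single point keeps the functional and the dispersion term of the optimisation and swaps the basis set. Here the step shows a 12.8 kcal/mol barrier in electronic energy above the separated molecules at B3LYP-D3(BJ)/6-31G(d)//B3LYP-D3(BJ)/def2-SVP in the gas phase. Between the two sides lies a reaction energy of -34.1 kcal/mol in electronic energy between the separate, relaxed molecules of the two sides at B3LYP-D3(BJ)/6-31G(d)//B3LYP-D3(BJ)/def2-SVP in the gas phase. From B3LYP-D3(BJ)/def2-SVP to B3LYP-D3(BJ)/6-31G(d)//B3LYP-D3(BJ)/def2-SVP the barrier, counted from the separated molecules, moves by 0.1 kcal/mol: the two values count as about the same; both barriers are in electronic energy in the gas phase.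

The remaining single point changes both the functional and the basis set. The saddle point now stands at an 18.8 kcal/mol barrier in electronic energy above the separated molecules at ωB97X-D/6-311+G(d,p)//B3LYP-D3(BJ)/def2-SVP in the gas phase. For the step as a whole this single point yields a reaction energy of -38.5 kcal/mol in electronic energy between the separate, relaxed molecules of the two sides at ωB97X-D/6-311+G(d,p)//B3LYP-D3(BJ)/def2-SVP in the gas phase. From B3LYP-D3(BJ)/def2-SVP to ωB97X-D/6-311+G(d,p)//B3LYP-D3(BJ)/def2-SVP the barrier, counted from the separated molecules, rises by 5.9 kcal/mol; both barriers are in electronic energy in the gas phase.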